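How high is the barrier when one ring swings past its neighbour? Turn to the drawing before you reach for any figure. Here is compound P, `N[c:8]1cc(Oc2nccc3occc23)c[cH:3][c:7]1-[c:6]1[n:2]2ccnc2cn[c:4]1[CH3:5]`, and here is compound Q, `CC1(C)[C@@H]2C[C@H]1c1nc(O)[c:15](C#N)[c:13](-[c:11]3[c:9](Cl)cc(Cl)c[cH:16]3)[c:10]1[CH2:12]2`. The numbers come from OrbMol v2, a neural network potential. Look first at the bond that moves, C6-C7 in compound P and C13-C11 in compound Q. In both drawings it is a single bond joining two six-membered rings, one of them a benzene ring, while the partner ring carries further rings fused to it. In each the step is a biaryl-type turn through the plane. The difference lies in the company each axis keeps: compound P has a ring nitrogen at its axis, while compound Q has only carbons there.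

Take compound P first. Who stands at the axis? Of the four atoms beside the axis of compound P, C8 bears an amino group, C3 bears a hydrogen, C4 bears a methyl group and N2 belongs to a fused ring. Now swing the benzene ring in your mind until both rings share one plane. What meets what? Going through the plane brings C4 of compound P past C3 and N2 past C8. Follow the turn from start to finish. In the form it leaves the angle between the two ring planes of compound P is about 80°, at the transition state 10°, in the form it reaches about 80°. Now put a price on that passage. The measure is electronic energy in the gas phase, the zero the first minimum. The passage takes a climb of 30.3 kcal/mol to the saddle point for compound P. At the transition state, where C4 of compound P meets C3, H5···H3 is down to 2.02 Å. 0.2 kcal/mol parts the two ends of compound P, which count as level.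

Now go through compound Q by the same steps. Read off its neighbours as you did before. Around C13-C11 of compound Q, C15 bears a cyano group, C10 belongs to a fused ring, C16 bears a hydrogen and C9 bears a chlorine. Bring its rings into one plane in your mind. In the flat form of compound Q C10 lines up with C16, and C15 with C9. Run the angle through its three stages. The twist about C13-C11 of compound Q is about 80° in the form it leaves, 11° at the transition state and about 80° in the form it reaches. What does this turn cost? It costs a barrier of 39.6 kcal/mol for compound Q. Each barrier comes from one starting conformer only. Where C10 of compound Q passes C16, H12···H16 closes to 1.67 Å at the transition state. Start and end of compound Q differ by 0.3 kcal/mol and count as level.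

Set the two side by side. From compound P to compound Q the barrier goes up by 9.3 kcal/mol. Now look again at the drawings, away from the moving part: compound P carries an oxygen-linked ring system, and compound Q a bridged carbon ring, a hydroxyl group and a second chlorine. These are different molecules, so a gap in barrier need not come from the axis alone. Keep the scope in view as well. One saddle point was located for each molecule, and no further one was sought. Hold these figures, then, as values for the two turns drawn here. The potential mimics ωB97M-V/def2-TZVPD.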